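`CCC(=O)C[CH2:9][C:1](C)(C)[Se@@:3](C)=[O:7]>>CCC(=O)C[CH:9]=[C:1](C)C.C[Se:3][OH:7]`

`C[Se@:3](=[O:7])[C:1](C)(C)[CH2:9]Cc1ccco1>>C[Se:3][OH:7].C[C:1](C)=[CH:9]Cc1ccco1`

The two reactions drawn here belong to one class: read from left to right, each is a selenoxide syn elimination.

One group differs between the two structures: a propanoyl group in the propanoyl member, a 2-furyl group in the 2-furyl member. The rest of the two reactants is the same. In each, Se3 carries a methyl group and O7, and it is bonded to C1, a carbon with two methyl groups of its own. C1 is bonded to C9, a methylene carbon that holds H9. In both reactions the H9-O7 bond forms, the H9-C9 and C1-Se3 bonds break, the Se3-O7 bond drops to a single bond, and the C9-C1 bond rises to a double bond.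

The varied group touches none of these atoms. C9 has a second methylene carbon next to it, on the side away from C1, and the group is attached there. That carbon neighbours a reacting atom but gains and loses no bond itself. In the propanoyl member it is joined to the ketone carbonyl carbon, which carries an ethyl group. In the 2-furyl member it is joined to the five-membered furan ring, at a ring carbon beside the ring oxygen.

Each reaction gives two products: an alkene with two methyl groups on C1 and the remaining chain on C9, and a small selenium compound with a methyl group on Se3 and O7 between Se3 and H9.

Either member's barrier starts from the reactant at its lowest located minimum; the level and the medium stay the same throughout: B3LYP-D3(BJ)/def2-SVP, in the gas phase; the geometries come from B3LYP-D3(BJ)/def2-SVP for both kinds of energy, the harmonic frequencies from the same level; at 1.0 kcal/mol or less a gap counts as too close to call; for the free energies every molecule counts as an ideal gas at 1 atm and 298.15 K.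

In electronic energy the calculation gives 18.6 kcal/mol for the propanoyl member and 18.0 kcal/mol for the 2-furyl member, a gap of 0.6 kcal/mol: too close to call.

In free energy, the propanoyl member has a barrier of 12.1 kcal/mol and the 2-furyl member one of 13.3 kcal/mol: the propanoyl member has the lower barrier, by 1.2 kcal/mol.

From electronic energy to free energy the propanoyl member's barrier moves by -6.5 kcal/mol and the 2-furyl member's by -4.7 kcal/mol; with its sign, as the 2-furyl member's barrier less the propanoyl member's, the gap reads -0.6 kcal/mol and then +1.2 kcal/mol: a move of 1.8 kcal/mol.

Across 76 counted pairs of 74 reactions in this class, barriers move by 3.9 kcal/mol in the median, gaps by 0.4 kcal/mol, each taken without its sign; in eight of ten pairs the gap moves by 0.9 kcal/mol at most; taken over the 50 pairs whose gap is called in electronic energy: the same order in free energy in 40, the other order in 1, too close to call in 9; this pair is one of those counted.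

When a further pair of the class is taken up, what the gap is in electronic energy serves as the estimate in free energy, and eight of ten stay within 0.9 kcal/mol of that; a single barrier is another matter: its median move, 3.9 kcal/mol, is at least twice the gap's, 0.4 kcal/mol; none of these numbers says how accurate the harmonic treatment is.

With 1.8 kcal/mol, the move of this pair's gap lies beyond the allowance of 0.9 kcal/mol; in electronic energy the two are too close to call; in free energy the propanoyl member has the lower barrier.

How often such an estimate holds was counted on some computed cases of the class; for further cases it may hold less often.

Outside that comparison, on the same geometries, the more reliable ωB97M-V/def2-TZVP gives electronic barriers of 24.4 kcal/mol for the propanoyl member and 25.4 kcal/mol for the 2-furyl member.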